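`C/[N+:5]([CH2-:6])=[CH:7]/[C:8](C)=O.CO[CH:4]=[CH2:9]`

Which number is "the barrier" of this step, when several of them get quoted?

Two bonds have to be made, C7-C4 and C6-C9, in `C/[N+:5]([CH2-:6])=[CH:7]/[C:8](C)=O.CO[CH:4]=[CH2:9]>>CO[C@H:4]1[C@@H:7]([C:8](C)=O)[N:5](C)[CH2:6][CH2:9]1`. The double bonds C4-C9 and N5-C7 drop to single bonds, and the drawing shows no pair of atoms coming apart. C4 carries the methoxy group, and C7 carries the carbonyl group. The product holds a five-membered ring of one nitrogen and four carbons. As drawn, from left to right, this step is a 1,3-dipolar cycloaddition of an azomethine ylide to an alkene. The transition state we are talking about is exo, with the carbonyl group s-cis to the reacting double bond beside it.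

Let us keep to that single saddle point and ask three things of it. How high does it stand over the starting molecules? Which way does the number move as each new term joins the bare electronic energy? And where does the step end?

We need a convention before any energy: energies are given in electronic energy at ωB97M-V/def2-TZVP//B3LYP-D3(BJ)/def2-SVP in the gas phase and a barrier is counted from the separated molecules, unless something else is named. The calculation finds a barrier that comes to 7.2 kcal/mol above the separated molecules, in electronic energy at ωB97M-V/def2-TZVP//B3LYP-D3(BJ)/def2-SVP in the gas phase.

Now bring in the vibrations at their lowest level. With that term in place, the saddle point has a barrier that comes to 8.8 kcal/mol above the separated molecules, in electronic energy with zero-point energy at ωB97M-V/def2-TZVP//B3LYP-D3(BJ)/def2-SVP in the gas phase.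

The enthalpy of activation is the difference in enthalpy between the saddle point and the separated molecules at a given temperature. For this step we arrive at a barrier that comes to 8.1 kcal/mol above the separated molecules, in enthalpy at ωB97M-V/def2-TZVP//B3LYP-D3(BJ)/def2-SVP in the gas phase.

Free energy comes next, at first with every vibration treated as harmonic. Here the saddle point has a barrier that comes to 22.2 kcal/mol above the separated molecules, in free energy (harmonic, 1 atm) at ωB97M-V/def2-TZVP//B3LYP-D3(BJ)/def2-SVP in the gas phase.

What happens when the low modes get their own treatment? The answer is a barrier that comes to 22.3 kcal/mol above the separated molecules, in free energy (low modes after Grimme, 1 atm) at ωB97M-V/def2-TZVP//B3LYP-D3(BJ)/def2-SVP in the gas phase.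

The standard state is the last thing to change, and both treatments of the vibrations appear again. The harmonic one yields a barrier that comes to 20.3 kcal/mol above the separated molecules, in free energy (harmonic, 1 M) at ωB97M-V/def2-TZVP//B3LYP-D3(BJ)/def2-SVP in the gas phase. The treatment after Grimme yields a barrier that comes to 20.4 kcal/mol above the separated molecules, in free energy (low modes after Grimme, 1 M) at ωB97M-V/def2-TZVP//B3LYP-D3(BJ)/def2-SVP in the gas phase.

Every one of these numbers belongs to the same saddle point, so a quoted barrier needs its kind of energy and its zero named beside it.

Where does the step lead?

The step has a reaction energy that comes to -45.4 kcal/mol between the minima at the two ends of the path, in electronic energy at ωB97M-V/def2-TZVP//B3LYP-D3(BJ)/def2-SVP in the gas phase.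

Its path also shows a reaction energy that comes to -37.8 kcal/mol between the minima at the two ends of the path, in electronic energy at B3LYP-D3(BJ)/def2-SVP in the gas phase.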